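`C[C:10]1=[C:11](C(F)(F)F)[C@H:1]2[C:3](C(F)(F)F)=[CH:4][C@@H:7]1[C:5](=O)[O:9]2>>O=[C:5]=[O:9].C[c:10]1[cH:7][cH:4][c:3](C(F)(F)F)[cH:1][c:11]1C(F)(F)F`

`CO[C:3]1=[CH:4][C@@H:7]2[C:5](=O)[O:9][C@H:1]1[C:11](C(F)(F)F)=[C:10]2C>>CO[c:3]1[cH:4][cH:7][c:10](C)[c:11](C(F)(F)F)[cH:1]1.O=[C:5]=[O:9]`

As drawn, from left to right, either reaction is a retro-Diels-Alder loss of carbon dioxide from the bicyclic adduct of a 2-pyrone and an alkyne.

The single change between the two structures stands on C3: the trifluoromethyl member carries a trifluoromethyl group there, the methoxy member a methoxy group. Each reactant is a six-membered carbon ring with two double bonds, spanned between opposite ring atoms by an ester bridge. The bridgehead carbons are C1 and C7. C1 holds the ester oxygen O9, C7 holds the carbonyl carbon C5, and O9 and C5 are bonded to each other. One ring double bond joins C3 and C4; the other joins C10 and C11, with a methyl group on C10 and a trifluoromethyl group on C11 in both members. In both reactions C7-C5 and C1-O9 break, and no bond forms between atoms that were unbonded in the reactant. O9-C5 rises to a double bond. The varied group stands on C3, an atom that takes part in neither breaking bond and is directly bonded to C1, where one of them breaks. C5 departs with both of its oxygens as carbon dioxide. The six ring carbons stay joined and make up a benzene ring, which carries the methyl group on C10, the trifluoromethyl group on C11 and the varied group on C3, with hydrogen on C1, C4 and C7.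

Each structure is the one optimised in the gas phase, with the solvent model added by a single-point calculation; which barrier is the lower is said only for gaps over 1.0 kcal/mol; a barrier means, for both members, the height above the reactant at its lowest located minimum; the barriers are given in electronic energy, all of them at B3LYP-D3(BJ)/def2-SVP. In the gas phase one finds a barrier of 15.9 kcal/mol for the trifluoromethyl member and of 20.5 kcal/mol for the methoxy member; the gap is 4.6 kcal/mol, and the lower barrier is the trifluoromethyl member's. The trifluoromethyl member's barrier stands at 15.8 kcal/mol and the methoxy member's at 19.8 kcal/mol in a conductor-like polarizable continuum model of toluene; the gap is 4.0 kcal/mol, and the lower barrier is the trifluoromethyl member's. From the gas phase to the conductor-like model of toluene the trifluoromethyl member's barrier moves by -0.1 kcal/mol and the methoxy member's by -0.7 kcal/mol; the gap between the two, counted as the methoxy member's barrier less the trifluoromethyl member's, changes from +4.6 kcal/mol to +4.0 kcal/mol, by 0.6 kcal/mol. Among 329 counted pairs that 247 reactions of the class form, barriers move by 0.5 kcal/mol in the median, gaps by 0.2 kcal/mol, each taken without its sign; in eight of ten pairs the gap moves by 0.4 kcal/mol at most; of the 129 pairs with a called gap in the gas phase the order is the same in the conductor-like model of toluene for 115, the other way round for none and too close to call for 14; this pair is among those counted. As for a further pair of this class, the gap in the conductor-like model of toluene is estimated as the gap in the gas phase, plus or minus 0.4 kcal/mol in eight cases of ten; a single barrier is another matter: its median move, 0.5 kcal/mol, is at least twice the gap's, 0.2 kcal/mol; the 0.4 kcal/mol comes from the spread of the gaps' moves and says nothing of the error of the continuum model. The gap of this pair moves by 0.6 kcal/mol, which lies beyond the 0.4 kcal/mol that covers eight cases of ten; the trifluoromethyl member has the lower barrier in the gas phase and in the conductor-like model of toluene alike: the order holds.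

How often such an estimate holds was counted on some computed cases of the class; for further cases it may hold less often.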